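Which bonds have to be made and broken, named by their atom labels, in `C=C(O)[NH:1][CH:8]=[C:3]=N>>[H]/N=[CH:3]/[CH:8]=[N:1]/C(=C)O`? A class here gathers steps in which the same bonds change; in this step a carbon-hydrogen bond forms, a hydrogen-nitrogen bond breaks, a carbon-nitrogen single bond becomes a double bond and a carbon-carbon double bond becomes a single bond; its fellow members are steps that start from one molecule, from a public data set, recomputed here. Of a structure only the changing bonds, and which of them have an atom in common, decide on membership; 7 non-hydrogen atoms is the largest member's size.

What is the reactant? It is an open-chain molecule with no ring, and N1 stands in the chain between two carbon units, carrying H1 as its third partner. On one side of N1 stands C8, which bears one hydrogen and a double bond to C3. C3 bears no hydrogen and has a second double bond, to an end nitrogen that carries a hydrogen of its own. On the other side of N1 stands a carbon with a hydroxyl group and a double bond to a methylene end.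

Where does the hydrogen go? N1-H1 breaks and C3-H1 forms. N1 and C3 are not neighbours, as C8 stands between them. At the saddle point the reacting atoms N1, C8, C3 and H1 form a ring of four atoms.

What becomes of the chain between them? C8-N1 rises to a double bond, and C8-C3 drops to a single bond.

What is the product? It is a diimine in which C3 now bears a hydrogen, and N1 has C8 and the hydroxyl-bearing carbon as its only partners.

B3LYP-D3(BJ)/def2-SVP for energies, geometries and harmonic frequencies alike, an ideal gas at 298.15 K and 1 atm; in this class one molecule passes through the saddle point, and barriers count from the minimum at the reactant end of the path. A Gibbs free energy of activation adds to the electronic barrier the changes in zero-point energy, thermal enthalpy and, times minus the temperature, entropy. For this step the calculation gives 53.5 kcal/mol in electronic energy and 51.2 kcal/mol in free energy: its correction is -2.3 kcal/mol. 54 steps counted for the class: a median correction of -3.9 kcal/mol, four in five between -4.6 kcal/mol and -3.6 kcal/mol; this step's correction lies over that range. An estimate for a further step of the class: its electronic barrier with 3.9 kcal/mol taken off, give or take 0.7 kcal/mol; at least four counted steps in five bear that out. Checked on this step itself: 49.6 kcal/mol from the rule, 51.2 kcal/mol from the calculation, a distance of 1.6 kcal/mol, outside the margin.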